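Which bonds change in this ester, and what can be said about the barrier of the step?

Look at the step as drawn: `CCOC(=O)[C:5](=[CH2:8])[CH2:7][O:2][S@:9](C)=O>>CCOC(=O)[C:5]([CH2:8][S:9](C)(=O)=[O:2])=[CH2:7]`. As drawn, from left to right, this step is a [2,3] rearrangement of an allyl sulfinate to an allyl sulfone.

Start with the reactant and its central alkene carbon. C5 carries the ethyl ester group and is bonded to two further carbons. C8 is a terminal methylene carbon, doubly bonded to C5. C7 is a methylene carbon, singly bonded to C5, and it carries O2. O2 links C7 to S9, a stereocentre as drawn, which bears a methyl group and a doubly bonded oxygen.

Two bonds are drawn as changing partners: C8-S9 forms and C7-O2 breaks. C5-C7 rises to a double bond, C8-C5 drops to a single bond, and O2-S9 rises to a double bond. At the saddle point, the reacting atoms C5, C7, C8, O2 and S9 form a ring of five atoms. The product has C7 as its new terminal methylene, C8 as a methylene joining C5 to S9, and a sulfone at S9, which now bears two doubly bonded oxygens and is no longer a stereocentre.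

Electronic energies in the gas phase, barriers from the reactant at its lowest located minimum; both levels on geometries from B3LYP-D3(BJ)/def2-SVP. This step's barrier is 33.8 kcal/mol at M06-2X/def2-TZVP and 32.5 kcal/mol at ωB97M-V/def2-TZVP: it moves by -1.3 kcal/mol. The median move among 98 steps of its class computed alike is -1.5 kcal/mol; the middle eight tenths reach from -1.9 kcal/mol to -1.1 kcal/mol: this step lies inside that span. The barrier at ωB97M-V/def2-TZVP of a next step computed alike is estimated by its barrier at M06-2X/def2-TZVP with the class's median added, give or take 0.4 kcal/mol: of the steps counted, eight of ten or more bear that out. By themselves this step's two barriers differ by 1.3 kcal/mol; after the median is added the sum, 32.3 kcal/mol, stands 0.2 kcal/mol away, within the allowance. This step belongs to the 98 steps counted.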